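Take the step `O=C1C=C(Cl)C(=O)[CH:4]=[CH:5]1.FC(F)(F)[C:6](=[O:2])[O:9][OH:3]>>O=C1C=C(Cl)C(=O)[C@H:4]2[C@@H:5]1[O:3]2.FC(F)(F)[C:6]([OH:2])=[O:9]` and look at its reacting carbons: C4 and C5 are joined by a double bond, and each carries one hydrogen and one ring carbonyl carbon as neighbours. As drawn, from left to right, this step is an epoxidation of an alkene by a peracid (the Prilezhaev reaction). What are the molecules on the left? One is a chloroquinone, `O=C1[CH:5]=[CH:4]C(=O)C(Cl)=C1`: a six-membered ring with two carbonyl carbons and two carbon-carbon double bonds. The chlorine stands on the ring's other double bond, on the carbon bonded to the carbonyl carbon next to C4. The second is trifluoroperacetic acid, `[O:2]=[C:6]([O:9][OH:3])C(F)(F)F`: C6 carries the trifluoromethyl group, is double-bonded to O2 and single-bonded to O9, and O9 is bonded to O3, which holds H3. And on the right? One product is the epoxide `O=C1C=C(Cl)C(=O)[C@@H:4]2[O:3][C@H:5]12`, the other trifluoroacetic acid, `[O:9]=[C:6]([OH:2])C(F)(F)F`. The epoxide has a three-membered ring of two carbons and one oxygen, fused to the six-membered ring. Which bonds are new? C5-O3 and C4-O3 form, and O3 is bonded to both carbons. H3-O2 forms as well. Which bonds are gone? O3-O9 breaks, and O3-H3 breaks. You can see that O3 passes from O9 to the two carbons, and H3 passes from O3 to O2. In the ring, C5-C4 drops to a single bond. In the acid, C6-O2 drops to a single bond, and O9-C6 rises to a double bond. Only the level of the energy changes: the geometries are those of B3LYP-D3(BJ)/def2-SVP; the comparison is of electronic energies in the gas phase; each reaction energy is taken between the separate, relaxed molecules of the two sides. The reaction energy of this step is -43.8 kcal/mol at B3LYP-D3(BJ)/def2-SVP, -47.1 kcal/mol at ωB97M-V/def2-TZVP, a shift of -3.3 kcal/mol. Over 503 counted steps of this class, the median shift is -2.0 kcal/mol, with eight of ten between -2.8 kcal/mol and -1.4 kcal/mol; among those counted, this step lies under that span. As to a further step of the class, take 2.0 kcal/mol off its reaction energy at B3LYP-D3(BJ)/def2-SVP to estimate the one at ωB97M-V/def2-TZVP, allowing 0.8 kcal/mol, that span's farthest reach from its median; the margin is on the shift between the two levels alone, not on how accurate either level is. On this step: -43.8 kcal/mol less 2.0 kcal/mol gives -45.8 kcal/mol; the calculation at ωB97M-V/def2-TZVP has -47.1 kcal/mol, a gap of 1.3 kcal/mol, outside the margin.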